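The forecaster's first thought went to these structures: `FC(F)(F)[C:4]([O:9][CH2:2][CH:5]=[CH2:7])=[S:1]>>FC(F)(F)[C:4](=[O:9])[S:1][CH2:7][CH:5]=[CH2:2]`. On the left, C4 carries the trifluoromethyl group, a double bond to S1 and a single bond to O9, and O9 holds a three-carbon chain through C2, with the double bond of the chain between C5 and C7. On the right, C4 keeps the trifluoromethyl group, O9 is doubly bonded to C4, and S1 holds the same chain through C7, with the double bond of the chain now between C2 and C5. C2 is a methylene carbon on the left and a terminal alkene carbon on the right, C7 the reverse, and C5 stands in the middle of the chain on both sides. The chain has thus changed its point of attachment from one end to the other. The step drawn here, read from left to right, is a concerted [3,3] rearrangement of an O-allylic thiono compound to the S-allylic thiolo compound. The reacting atoms form a ring of six atoms, in the sequence O9, C2, C5, C7, S1, C4. S1-C7 forms and O9-C2 breaks in the same step. C4-O9 rises to a double bond and S1-C4 drops to a single bond. C2-C5 rises to a double bond and C5-C7 drops to a single bond. At the saddle point the six atoms lie roughly as in the boat form of cyclohexane, not as in its chair form.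

The forecaster reasoned that a carbon-oxygen double bond should be much more stable than a carbon-sulfur double bond. It judged a carbon-sulfur single bond to be comparably easy to form, so the step should be clearly exothermic. The forecaster inferred an early transition state from that exothermicity. The trifluoromethyl group on C4 was thought to pull electron density from that carbon. The forecaster reasoned that this pull should make sulfur a more willing partner for the end of the chain and should loosen O9-C2. That loosening should lower the barrier. The forecaster argued that a boat should cost energy against a chair because of eclipsing along the forming ring and, mistakenly, the closer approach of the hydrogens on C2 and C7, when it is C4 and C5 that a boat brings closer. The sulfur and oxygen lone pairs should also sit less comfortably in a boat. It concluded that the barrier in electronic energy should come out above what a chair would give. The forecaster expected O9-C2 to be stretched only moderately and S1-C7 to stand far from its final length. It reasoned that a boat should be somewhat looser than a chair.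

How high is the step? Unless something else is named, an energy here is an electronic energy at ωB97M-V/def2-TZVP on geometries from B3LYP-D3(BJ)/def2-SVP in the gas phase, and a barrier is counted from the minimum at the reactant end of the path. The calculation arrives at a barrier in electronic energy above the minimum at the reactant end of the path at ωB97M-V/def2-TZVP//B3LYP-D3(BJ)/def2-SVP in the gas phase that comes to 29.4 kcal/mol. The blind forecast of 30.0 kcal/mol for the barrier in electronic energy above the minimum at the reactant end of the path at ωB97M-V/def2-TZVP//B3LYP-D3(BJ)/def2-SVP in the gas phase lies 0.6 kcal/mol over the calculated value and counts as a hit. For the step as a whole it also yields a reaction energy of -12.7 kcal/mol in electronic energy between the minima at the two ends of the path at ωB97M-V/def2-TZVP//B3LYP-D3(BJ)/def2-SVP in the gas phase. The path runs in one stage.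

What do the two changing bonds look like at the saddle point? On the oxygen side, the optimised structures have O9-C2 measuring 1.45 Å at the reactant end of the path and O9-C2 measuring 1.92 Å at the transition state. The forecast of 2.02 Å for O9-C2 is 0.10 Å longer than the calculated value and counts as a hit. On the sulfur side, they have S1-C7 measuring 1.85 Å at the product end of the path and S1-C7 measuring 2.60 Å at the transition state. The forecast of 2.55 Å for S1-C7 is 0.05 Å shorter than the calculated value and counts as a hit.

By bond order is meant the Wiberg bond order in the IAO basis, by charge the IAO charge, at B3LYP-D3(BJ)/def2-SVP. How far have the bonds of the ring come? The saddle point carries an S1-C7 bond order of 0.29 at the transition state and an O9-C2 bond order of 0.41. The two bonds at C4 show a C4-O9 bond order of 1.47 and an S1-C4 bond order of 1.46. The two carbon-carbon bonds of the chain show a C2-C5 bond order of 1.35 and a C5-C7 bond order of 1.57. Two charges can stand beside these bond orders. For the ring oxygen, the calculation places -0.27 e on O9 at the reactant end of the path and -0.36 e on O9 at the transition state. For the chain carbon that meets sulfur, it places -0.26 e on C7 at the reactant end of the path and -0.18 e on C7 at the transition state. Put as shares of the whole change, S1-C7 stands at 29% of its change in bond order, and O9-C2 stands at 54% of its change in bond order. At the transition state, O9-C2 is further along than S1-C7. The two forming and breaking bonds have made 42% of their change in bond order on average at the transition state, with a synchronicity of 0.71 at the transition state. On the position of the transition state along the path, the blind forecast that the transition state would be early does not hold: the transition state is central.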